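`CO[C:7]1=[N:9][C@H:2](C2CC2)[CH2:8]1`

The reactant is a four-membered ring that carries two substituents, a methoxy group and a cyclopropyl group. The methoxy group sits on C7, which is doubly bonded to N9 in the ring. The cyclopropyl group sits on C2, which bears one hydrogen and stands between N9 and C8. C8 is the methylene carbon of the ring, bonded to C7 and C2. C2 is a stereocentre as drawn. The reaction as drawn is `CO[C:7]1=[N:9][C@H:2](C2CC2)[CH2:8]1>>CO[C:7](/[N:9]=[CH:2]/C1CC1)=[CH2:8]`.

As drawn, from left to right, this step is a four-electron ring opening of a 1-azetine.

Reading across the arrow, C8-C2 breaks, and the ring is gone on the right. What remains is a chain that runs from the methylene end C8 through C7 and N9 to C2. C8-C7 rises to a double bond. N9-C2 rises to a double bond. C7-N9 drops to a single bond. On the right, N9 still has C7 and C2 as its neighbours, and C2 is a doubly bonded carbon with one hydrogen. The methoxy group stays on C7 and the cyclopropyl group stays on C2.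

Energies and bond orders are needed from here on. Energies are given in electronic energy at B3LYP-D3(BJ)/def2-SVP in the gas phase, unless something else is named, and a barrier is counted from the minimum at the reactant end of the path. The bond orders are of Wiberg's kind, in the IAO basis and the charges are IAO charges.

Do the changes at these four bonds run through one stage of the path or through several?

The path has a single stage.

Where along the path does the transition state lie?

The transition state comes at 42% of the stretch of the path in which the bonds change, and judged by how far the bond changes have come, the transition state is central.

What has become of C8-C2, the one bond that must break, at that saddle point?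

At 42% of the stretch of the path in which the bonds change the electronic energy at B3LYP-D3(BJ)/def2-SVP in the gas phase is 31.7 kcal/mol above the minimum at the reactant end of the path, with C8-C2 at 2.15 Å (bond order 0.55).

And where does C8-C2 reach the midpoint of its change?

C8-C2 reaches half of its change at 43% of the stretch of the path in which the bonds change.

How high is the barrier to this ring opening?

The climb comes out as a barrier in electronic energy above the minimum at the reactant end of the path at B3LYP-D3(BJ)/def2-SVP in the gas phase that comes to 31.7 kcal/mol. Next to it stands a barrier in electronic energy above the minimum at the reactant end of the path at ωB97M-V/def2-TZVP//B3LYP-D3(BJ)/def2-SVP in the gas phase that comes to 35.6 kcal/mol.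

What does C8-C2 look like further along the stretch?

At 99% of the stretch of the path in which the bonds change the electronic energy at B3LYP-D3(BJ)/def2-SVP in the gas phase is 13.4 kcal/mol above the minimum at the reactant end of the path, with C8-C2 at 2.61 Å (bond order 0.12). At 99% of that stretch the path is not yet at its end: the energy there lies 13.4 kcal/mol above the minimum at the product end of the path. The step carries a 0.0 kcal/mol reaction energy in electronic energy between the minima at the two ends of the path at B3LYP-D3(BJ)/def2-SVP in the gas phase.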